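The two partners are `C[C:9]#[N+:4][O-:2]` and `COC(=O)[C:1](OC(C)=O)=[CH2:8]`. In the first, C9 bears a methyl group and is drawn with a triple bond to N4, which carries a formal positive charge; N4 is in turn bonded to O2, which carries the formal negative charge. In the second, C1 and C8 are joined by a double bond. C1 bears two groups, a methyl ester and an acetoxy group bound through its oxygen, while C8 is an unsubstituted methylene end. The product `COC(=O)[C@@:1]1(OC(C)=O)[C:9](C)=[N:4][O:2][CH2:8]1` holds a ring of five atoms made up of C1, C9, N4, O2 and C8. C1 keeps both of its groups there and becomes a carbon with four different neighbours, and C9 keeps its methyl group.

Reading reactants against product gives the bonds that change. C9-C1 forms and O2-C8 forms. C9-N4 drops to a double bond, and C1-C8 drops to a single bond. The carbon end of the three-atom partner therefore meets the substituted carbon of the alkene, and the oxygen end meets the methylene carbon. At the saddle point the reacting atoms form a ring of five atoms, and the carbonyl group of the methyl ester is s-trans to the reacting C1-C8 double bond.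

Several things stay open after this reading. Does the ring close in a single pass, or is there a resting place on the way? Where on the path does the transition state lie? Which of the two new bonds has come further there? How high is the barrier?

Two conventions are needed for the walk along the path: by bond order is meant the Wiberg bond order in the IAO basis, and unless something else is named, an energy here is an electronic energy at B3LYP-D3(BJ)/def2-SVP in the gas phase, and a barrier is counted from the complex of the two partners.

The walk starts at the reactant end, where the things to look at are the two gaps that the new bonds must span and the energy already paid. In the calculation, 2% into the stretch of the path in which the bonds change, the electronic energy at B3LYP-D3(BJ)/def2-SVP in the gas phase stands at 8.0 kcal/mol above the complex of the two partners; C9-C1 is 2.64 Å long (bond order 0.04), O2-C8 is 2.47 Å long (0.07).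

The next thing to look for is the top of the profile. According to the computed path, the transition state comes at 41% of the stretch of the path in which the bonds change. The structure at that place is described as follows: 41% into the stretch of the path in which the bonds change, the electronic energy at B3LYP-D3(BJ)/def2-SVP in the gas phase stands at 16.4 kcal/mol above the complex of the two partners; C9-C1 is 2.21 Å long (bond order 0.28), O2-C8 is 2.14 Å long (0.31). As for its character, judged by how far the bond changes have come, the transition state is early. On the question of the two new bonds, at the transition state, O2-C8 and C9-C1 are about equally far along. Their midpoints can also be located: C9-C1 is half changed at 55% of the stretch of the path in which the bonds change, and O2-C8 is half changed at 54% of that stretch.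

On the number of passes, the path runs in one stage.

The height of the profile is a barrier in electronic energy above the complex of the two partners at B3LYP-D3(BJ)/def2-SVP in the gas phase that comes to 16.4 kcal/mol. A single-point energy on the same geometries yields a barrier in electronic energy above the complex of the two partners at ωB97M-V/def2-TZVP//B3LYP-D3(BJ)/def2-SVP in the gas phase that comes to 18.1 kcal/mol.

What remains is the product end, where the two contacts are to be read as bonds of the ring and the energy against the starting complex. At this end, 99% into the stretch of the path in which the bonds change, the electronic energy at B3LYP-D3(BJ)/def2-SVP in the gas phase stands at 22.4 kcal/mol below the complex of the two partners; C9-C1 is 1.61 Å long (bond order 0.90), O2-C8 is 1.56 Å long (0.88).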